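How high is the barrier of the step `C(C[CH:6]=[CH2:5])C/[CH:9]=[C:1](\C1CC1)[CH:7]=[CH2:8]>>C1C[C@H:6]2[CH2:5][CH2:8][CH:7]=[C:1](C3CC3)[C@H:9]2C1` at each of six levels of theory, and how far does each value lie from the one at the level of the geometries?

Two bonds have to be made, C9-C6 and C8-C5, and no bond has to break. C9-C1 drops to a single bond, C7-C8 drops to a single bond and C6-C5 drops to a single bond, while C1-C7 rises to a double bond. The drawn product has a five-membered ring fused to a six-membered ring. C1 keeps its cyclopropyl group.

As drawn, from left to right, this step is an intramolecular Diels-Alder reaction.

The saddle point and the minima on both sides of it were optimised at B3LYP-D3(BJ)/def2-SVP in the gas phase, and every other level is a single point on those geometries. At the saddle point the ring fusion is cis. What barrier does the level of the geometries give? What do the other levels give on the same structures? What reaction energy goes with each?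

What follows is electronic energy at B3LYP-D3(BJ)/def2-SVP in the gas phase, with each barrier counted from the reactant at its lowest located minimum, wherever nothing else is named. The reactant has to pass a barrier that comes to 22.5 kcal/mol in electronic energy above the reactant at its lowest located minimum at B3LYP-D3(BJ)/def2-SVP in the gas phase. The single point with the same functional and another basis set yields a barrier that comes to 22.3 kcal/mol in electronic energy above the reactant at its lowest located minimum at B3LYP-D3(BJ)/6-31G(d)//B3LYP-D3(BJ)/def2-SVP in the gas phase. A different functional enters next, and its first basis set yields a barrier that comes to 26.6 kcal/mol in electronic energy above the reactant at its lowest located minimum at M06-2X/6-311+G(d,p)//B3LYP-D3(BJ)/def2-SVP in the gas phase. Its second basis set yields a barrier that comes to 27.6 kcal/mol in electronic energy above the reactant at its lowest located minimum at M06-2X/def2-TZVP//B3LYP-D3(BJ)/def2-SVP in the gas phase. A third functional, on the basis set just named, yields a barrier that comes to 22.1 kcal/mol in electronic energy above the reactant at its lowest located minimum at PBE0-D3(BJ)/def2-TZVP//B3LYP-D3(BJ)/def2-SVP in the gas phase. The fourth functional brings a barrier that comes to 28.2 kcal/mol in electronic energy above the reactant at its lowest located minimum at ωB97X-D/6-311+G(d,p)//B3LYP-D3(BJ)/def2-SVP in the gas phase.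

For the whole step, the calculation places a -37.2 kcal/mol reaction energy in electronic energy between the reactant and the product, each at its lowest located minimum at B3LYP-D3(BJ)/def2-SVP in the gas phase. The same functional with the other basis set assigns it a -37.2 kcal/mol reaction energy in electronic energy between the reactant and the product, each at its lowest located minimum at B3LYP-D3(BJ)/6-31G(d)//B3LYP-D3(BJ)/def2-SVP in the gas phase. The second functional brings a -37.9 kcal/mol reaction energy in electronic energy between the reactant and the product, each at its lowest located minimum at M06-2X/6-311+G(d,p)//B3LYP-D3(BJ)/def2-SVP in the gas phase on its first basis set. On its other basis set stands a -36.5 kcal/mol reaction energy in electronic energy between the reactant and the product, each at its lowest located minimum at M06-2X/def2-TZVP//B3LYP-D3(BJ)/def2-SVP in the gas phase. The third functional brings a -42.7 kcal/mol reaction energy in electronic energy between the reactant and the product, each at its lowest located minimum at PBE0-D3(BJ)/def2-TZVP//B3LYP-D3(BJ)/def2-SVP in the gas phase. The fourth assigns the step a -40.2 kcal/mol reaction energy in electronic energy between the reactant and the product, each at its lowest located minimum at ωB97X-D/6-311+G(d,p)//B3LYP-D3(BJ)/def2-SVP in the gas phase.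

How far does each single point lie from the level of the geometries? For the first of them, set against B3LYP-D3(BJ)/def2-SVP, B3LYP-D3(BJ)/6-31G(d)//B3LYP-D3(BJ)/def2-SVP moves the barrier, counted from the reactant at its lowest located minimum, by 0.2 kcal/mol: the two values count as about the same; both barriers are in electronic energy in the gas phase. Turning to the second functional, set against B3LYP-D3(BJ)/def2-SVP, M06-2X/6-311+G(d,p)//B3LYP-D3(BJ)/def2-SVP raises the barrier, counted from the reactant at its lowest located minimum, by 4.1 kcal/mol; both barriers are in electronic energy in the gas phase. On its other basis set, set against B3LYP-D3(BJ)/def2-SVP, M06-2X/def2-TZVP//B3LYP-D3(BJ)/def2-SVP raises the barrier, counted from the reactant at its lowest located minimum, by 5.1 kcal/mol; both barriers are in electronic energy in the gas phase. For the third functional, set against B3LYP-D3(BJ)/def2-SVP, PBE0-D3(BJ)/def2-TZVP//B3LYP-D3(BJ)/def2-SVP moves the barrier, counted from the reactant at its lowest located minimum, by 0.4 kcal/mol: the two values count as about the same; both barriers are in electronic energy in the gas phase. And for the fourth, set against B3LYP-D3(BJ)/def2-SVP, ωB97X-D/6-311+G(d,p)//B3LYP-D3(BJ)/def2-SVP raises the barrier, counted from the reactant at its lowest located minimum, by 5.7 kcal/mol; both barriers are in electronic energy in the gas phase.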